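`CCOC(=O)c1ccc(/[N:5]=[C:6](\C)[N:1]=[N+:3]=[N-:7])cc1`

Let us start with what stands on the reacting atoms. N5 carries a benzene ring, with an ethyl ester group at the ring position opposite, and it is double-bonded to C6. C6 carries a methyl group and N1, and N1 opens a chain of three nitrogens, N1, N3, N7, with a positive formal charge on N3 and a negative one on N7. We draw the step: `CCOC(=O)c1ccc(/[N:5]=[C:6](\C)[N:1]=[N+:3]=[N-:7])cc1>>CCOC(=O)c1ccc(-[n:5]2[c:6](C)[n:1][n:3][n:7]2)cc1`. On the right, N5-N7 is a new bond, so a five-membered ring closes through N5, C6, N1, N3 and N7, with the benzene ring still on N5 and the methyl group still on C6.

As drawn, from left to right, this step is an azide-tetrazole ring closure.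

The saddle point of this step and the minima on both sides were optimised at B3LYP-D3(BJ)/def2-SVP, and every other level we use is a single point on those geometries. How high does the saddle point stand above the reactant? How far does that number differ from level to level? And what of the energy between the two sides?

We fix our convention: barriers are counted from the reactant at its lowest located minimum; unless something else is named they are given in electronic energy, in the gas phase, at B3LYP-D3(BJ)/def2-SVP.

We take the shifts before the barriers themselves. We start with the level that keeps the functional of the geometry and takes another basis set: going from B3LYP-D3(BJ)/def2-SVP to B3LYP-D3(BJ)/def2-TZVP//B3LYP-D3(BJ)/def2-SVP, in electronic energy in the gas phase, moves the barrier, counted from the reactant at its lowest located minimum, by 0.4 kcal/mol, which counts as about the same. Next we stay on the basis set of the geometry and take another functional: going from B3LYP-D3(BJ)/def2-SVP to PBE0-D3(BJ)/def2-SVP//B3LYP-D3(BJ)/def2-SVP, in electronic energy in the gas phase, moves the barrier, counted from the reactant at its lowest located minimum, by 0.6 kcal/mol, which counts as about the same. A third functional on that basis set comes next: going from B3LYP-D3(BJ)/def2-SVP to ωB97X-D/def2-SVP//B3LYP-D3(BJ)/def2-SVP, in electronic energy in the gas phase, raises the barrier, counted from the reactant at its lowest located minimum, by 1.6 kcal/mol. Two levels remain, and each takes another functional and another basis set. For this saddle point, going from B3LYP-D3(BJ)/def2-SVP to M06-2X/def2-TZVP//B3LYP-D3(BJ)/def2-SVP, in electronic energy in the gas phase, raises the barrier, counted from the reactant at its lowest located minimum, by 3.6 kcal/mol. For the same saddle point, going from B3LYP-D3(BJ)/def2-SVP to ωB97M-V/def2-TZVP//B3LYP-D3(BJ)/def2-SVP, in electronic energy in the gas phase, moves the barrier, counted from the reactant at its lowest located minimum, by 0.7 kcal/mol, which counts as about the same.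

Now the barriers themselves, in that order, with the level of the geometry at the head. The step has a barrier in electronic energy above the reactant at its lowest located minimum at B3LYP-D3(BJ)/def2-SVP in the gas phase that comes to 14.6 kcal/mol. Then comes a barrier in electronic energy above the reactant at its lowest located minimum at B3LYP-D3(BJ)/def2-TZVP//B3LYP-D3(BJ)/def2-SVP in the gas phase that comes to 15.0 kcal/mol. Next on the board stands a barrier in electronic energy above the reactant at its lowest located minimum at PBE0-D3(BJ)/def2-SVP//B3LYP-D3(BJ)/def2-SVP in the gas phase that comes to 15.3 kcal/mol. We then write a barrier in electronic energy above the reactant at its lowest located minimum at ωB97X-D/def2-SVP//B3LYP-D3(BJ)/def2-SVP in the gas phase that comes to 16.2 kcal/mol. One of the two remaining levels brings a barrier in electronic energy above the reactant at its lowest located minimum at M06-2X/def2-TZVP//B3LYP-D3(BJ)/def2-SVP in the gas phase that comes to 18.3 kcal/mol. The other brings a barrier in electronic energy above the reactant at its lowest located minimum at ωB97M-V/def2-TZVP//B3LYP-D3(BJ)/def2-SVP in the gas phase that comes to 15.3 kcal/mol.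

Now the reaction energies, in the same order of levels. The step shows a reaction energy in electronic energy between the separate, relaxed molecules of the two sides at B3LYP-D3(BJ)/def2-SVP in the gas phase that comes to -10.7 kcal/mol. Next stands a reaction energy in electronic energy between the separate, relaxed molecules of the two sides at B3LYP-D3(BJ)/def2-TZVP//B3LYP-D3(BJ)/def2-SVP in the gas phase that comes to -9.6 kcal/mol. We write beside it a reaction energy in electronic energy between the separate, relaxed molecules of the two sides at PBE0-D3(BJ)/def2-SVP//B3LYP-D3(BJ)/def2-SVP in the gas phase that comes to -15.2 kcal/mol. Then comes a reaction energy in electronic energy between the separate, relaxed molecules of the two sides at ωB97X-D/def2-SVP//B3LYP-D3(BJ)/def2-SVP in the gas phase that comes to -16.0 kcal/mol. After these we have a reaction energy in electronic energy between the separate, relaxed molecules of the two sides at M06-2X/def2-TZVP//B3LYP-D3(BJ)/def2-SVP in the gas phase that comes to -14.1 kcal/mol. And the board closes with a reaction energy in electronic energy between the separate, relaxed molecules of the two sides at ωB97M-V/def2-TZVP//B3LYP-D3(BJ)/def2-SVP in the gas phase that comes to -16.9 kcal/mol.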